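`C[Si](C)(C)C[CH2:7][CH2:8][S@:9](C)=[O:1]>>C[S:9][OH:1].C[Si](C)(C)C[CH:7]=[CH2:8]`

`C[S@@:9](=[O:1])[CH2:8][CH2:7]C=O>>C[S:9][OH:1].O=C[CH:7]=[CH2:8]`

The pair shown is made of two reactions of a single class: each time, from left to right as drawn, a sulfoxide syn elimination.

The (trimethylsilyl)methyl member and the formyl member use the same reacting atoms: O1, S9, C8, C7 and H7. Each left-hand side is one molecule. S9 is bound to O1, to a methyl group and to C8, while C8 is bound to C7, which carries H7. Each right-hand side is two molecules. One of them is common to both reactions: S9 keeps its methyl group and O1, and O1 now carries the former H7. The other is an alkene built on C7 and C8.

The new bond on the right is H7-O1. H7-C7 is lost, and C8-S9 is lost. C7-C8 rises to a double bond. The sulfur-oxygen bond is drawn double on the left and single on the right.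

The one group that changes sits on C7. In the (trimethylsilyl)methyl member it is a methylene carbon carrying a silicon with three methyl groups. In the formyl member it is a carbon with one hydrogen and a double bond to oxygen. On the left, this group stands on the carbon that holds H7, next to C8, which holds S9. On the right, it stands on C7, at one end of the new double bond, and C8 is the methylene end.

One definition serves both members: right-hand side less left-hand side, taken between the separate, relaxed molecules of the two sides; lower means more negative or less positive, and a lower member is named only where the two differ by more than 1.0 kcal/mol; only the kind of energy changes; level and medium stay B3LYP-D3(BJ)/def2-SVP and the gas phase; the same structures, optimised at B3LYP-D3(BJ)/def2-SVP, are used for both kinds of energy, and the harmonic frequencies come from that level; in the free energies the temperature is 298.15 K and each molecule is an ideal gas at 1 atm; where one molecule becomes two, vibration is traded for the free motion of a further molecule, and the entropy so gained puts the reaction energy in free energy below the electronic one.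

The (trimethylsilyl)methyl member has a reaction energy of 10.9 kcal/mol in electronic energy, the formyl member one of 11.4 kcal/mol; the two differ by 0.5 kcal/mol: too close to call.

In free energy, -5.7 kcal/mol is computed as the reaction energy of the (trimethylsilyl)methyl member, -3.1 kcal/mol as that of the formyl member; the two differ by 2.6 kcal/mol, with the (trimethylsilyl)methyl member the lower.

On paper, the formyl member's reaction forwards and the (trimethylsilyl)methyl member's backwards add up to an exchange, whose energy is the formyl member's reaction energy less the (trimethylsilyl)methyl member's.

As the kind of energy changes, the (trimethylsilyl)methyl member's reaction energy shifts by -16.6 kcal/mol, the formyl member's by -14.5 kcal/mol; the difference between the two changes by 2.1 kcal/mol, from +0.5 kcal/mol to +2.6 kcal/mol.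

Within the class (80 counted pairs from 76 reactions), by size, reaction energies shift by 15.6 kcal/mol in the median and differences change by 0.8 kcal/mol; eight in ten differences change by no more than 1.4 kcal/mol; a lower member can be named in electronic energy in 46 pairs: in free energy the same member is lower in 36, the other in none, and the call is too close in 10; this pair was itself counted for the class.

On a further pair from this class, carry the difference in electronic energy over unchanged; eight times out of ten the difference in free energy lies within 1.4 kcal/mol of that; of the 46 ranked pairs the ranking survives in 36; one reaction energy alone shifts by 15.6 kcal/mol in the median, at least double the 0.8 kcal/mol of a difference; agreement between the two settings is counted; the accuracy of the harmonic treatment is a separate matter.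

For this pair the rule is off by 2.1 kcal/mol, a miss outside the 1.4 kcal/mol that covers eight pairs in ten; and a ranking is possible in free energy (the (trimethylsilyl)methyl member lower) but not in electronic energy.

How often such an estimate holds was counted on some computed cases of the class; for further cases it may hold less often.

B3LYP-D3(BJ)/def2-SVP puts the electronic reaction energies too low: on the same geometries ωB97M-V/def2-TZVP gives +15.7 kcal/mol for the (trimethylsilyl)methyl member and +17.4 kcal/mol for the formyl member. By those values the (trimethylsilyl)methyl member has the lower reaction energy. In free energy the same shift makes +2.9 kcal/mol for the formyl member, which is uphill, not downhill.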